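In the alkyne `[CH:4]#[C:7]c1ccc(C(F)(F)F)cc1`, the reacting carbons are C7 and C4, joined by a triple bond. C7 is bonded directly to an aromatic ring and carries no hydrogen. C4 is the terminal carbon and carries one hydrogen of its own, and this hydrogen stays in place throughout. The aromatic ring is a six-membered benzene ring with two substituents, set para to each other: the ethynyl group and a trifluoromethyl group. The trifluoromethyl group is attached to the ring carbon opposite the one that bears C7, so it stands on neither reacting carbon. The other molecule, diimide `[NH:9]=[NH:1]`, consists of two nitrogens, N9 and N1, joined by a double bond. Each nitrogen carries one hydrogen and has no other substituent: H9 sits on N9 and H1 on N1.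

As a whole, the reaction is `[NH:9]=[NH:1].FC(F)(F)c1ccc([C:7]#[CH:4])cc1>>FC(F)(F)c1ccc([CH:7]=[CH2:4])cc1.[N:9]#[N:1]`. Both hydrogens of diimide pass to the two alkyne carbons in the same step. H9 moves from nitrogen to the terminal carbon: H9-N9 breaks and H9-C4 forms. H1 moves from nitrogen to the ring-bearing carbon: N1-H1 breaks and H1-C7 forms. The nitrogen pair is left with no hydrogen, and N9-N1 becomes a triple bond, so diimide leaves as dinitrogen `N#N`. In the organic partner, C4-C7 drops to a double bond, which gives the alkene `[CH2:4]=[CH:7]c1ccc(C(F)(F)F)cc1`. In this product, C4 is a methylene end, and C7 bears one hydrogen and the aromatic ring. The benzene ring stays intact as a substituent on the new vinyl group, and the trifluoromethyl group stays on its ring carbon, para to the vinyl group.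

43 reactions that we have computed ourselves make up a card of this reaction's class: each, as drawn, a diimide reduction of an alkyne, each with a path that joins its two ends; all of them pair diimide in its cis form with ethyne or another terminal alkyne. A barrier counts from the separated molecules; all energies are electronic, at ωB97M-V/def2-TZVP//B3LYP-D3(BJ)/def2-SVP in the gas phase. Eight of ten barriers of the card lie between 2.1 kcal/mol and 3.9 kcal/mol; the median is 3.4 kcal/mol. With each member left out in turn, the median of the others misses its barrier by 0.6 kcal/mol on the mean and comes within two kcal/mol for 95% of them. The card's estimate for this reaction, made without it, comes to 3.4 kcal/mol. Calculated, the barrier is 4.3 kcal/mol. Against the card's middle eight tenths this barrier lies over the span's upper end. The estimate is 0.9 kcal/mol too low; this miss is about as large as the card's mean error, 0.6 kcal/mol. At the saddle point, H9-C4 measures 1.67 Å to 1.75 Å in eight of ten of the card's reactions, 1.72 Å by the card's estimate and 1.63 Å in the calculation; H1-C7 measures 1.72 Å to 1.78 Å in eight of ten of the card's reactions, 1.75 Å by the card's estimate and 1.78 Å in the calculation; H9-N9 measures 1.11 Å to 1.13 Å in eight of ten of the card's reactions, 1.11 Å by the card's estimate and 1.14 Å in the calculation; N1-H1 measures 1.10 Å to 1.11 Å in eight of ten of the card's reactions, 1.11 Å by the card's estimate and 1.10 Å in the calculation. The saddle point is early, judged by how far the bond changes have come.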